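`FC(F)(F)[C:1]#[N+:2][O-:6].C[C@H](Br)[CH:5]=[O:3]`

Start with the groups: a trifluoromethyl group sits on the carbon C1 of the nitrile oxide `[O-][N+]#CC(F)(F)F`, and right next to the aldehyde carbon C5 of `C[C@H](Br)C=O` stands a stereocentre carrying bromine, a methyl group and a hydrogen. The whole step as drawn, with labels: `FC(F)(F)[C:1]#[N+:2][O-:6].C[C@H](Br)[CH:5]=[O:3]>>C[C@H](Br)[C@H:5]1[O:6][N:2]=[C:1](C(F)(F)F)[O:3]1`. As drawn, from left to right, this step is a 1,3-dipolar cycloaddition of a nitrile oxide to a carbonyl group.

Reading the nitrile oxide atom by atom: C1 is triply bonded to N2, N2 carries the formal plus charge, and O6, bonded to N2, carries the formal minus charge. That gives a three-atom unit with C1 and O6 as its ends. The carbonyl partner brings a two-atom unit: C5 doubly bonded to O3, with C5 also holding its hydrogen and the bromine-bearing carbon. That neighbouring stereocentre is no reacting atom, and its bonds are untouched in the step.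

Two bonds form. C1-O3 joins one end of the three-atom unit to the carbonyl oxygen, and O6-C5 joins the other end to the carbonyl carbon. C1-N2 drops to a double bond, and O3-C5 drops to a single bond. N2 and O6 are joined by a single bond as drawn on both sides. At the saddle point the reacting atoms form a ring of five atoms.

The product has a new ring of five atoms and no formal charges. C1 now bears O3, the trifluoromethyl group and a double bond to N2, and C5 is now a second drawn stereocentre, bearing O3, O6, its hydrogen and the bromine-bearing carbon.

Counted from the separated molecules: electronic energies, gas phase, geometries from B3LYP-D3(BJ)/def2-SVP throughout. +2.7 kcal/mol: by so much this step's barrier moves from B3LYP-D3(BJ)/def2-SVP, 10.4 kcal/mol, to B3LYP-D3(BJ)/def2-TZVP, 13.1 kcal/mol. Eight of ten of the 47 steps of its class computed alike show a move between +1.5 kcal/mol and +3.6 kcal/mol, with a median of +2.7 kcal/mol: this step lies inside that span. Add the class's median to a barrier at B3LYP-D3(BJ)/def2-SVP: in eight of ten or more of these steps the sum lay within 1.2 kcal/mol of the barrier at B3LYP-D3(BJ)/def2-TZVP; on a next step of the class allow for as much. For this step the sum is 13.1 kcal/mol and the barrier at B3LYP-D3(BJ)/def2-TZVP 13.1 kcal/mol: 0.0 kcal/mol apart, within the allowance; taken as it is, the barrier at B3LYP-D3(BJ)/def2-SVP misses that at B3LYP-D3(BJ)/def2-TZVP by 2.7 kcal/mol; this step is itself among the 47 steps counted.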